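Two bonds have to break in `CO[C:3]1=[C:4](C=O)[CH2:8][C:6](=O)[O:5][CH2:7]1>>CO[C:3]([C:4](C=O)=[CH2:8])=[CH2:7].O=[C:6]=[O:5]`: C8-C6 and C7-O5. None has to be made between atoms that stand apart in the reactant, as every other change falls on a bond that is already there.

The reactant is a six-membered cyclic ester with one double bond in its ring. From the ring oxygen O5 the ring runs through the methylene carbon C7, the alkene carbons C3 and C4, and the methylene carbon C8 to the carbonyl carbon C6, which is bonded to O5 as well and carries the second oxygen outside the ring. A methoxy group sits on C3, next to C7, and a formyl group sits on C4, next to C8.

In the same step, C3-C7 rises to a double bond, C8-C4 rises to a double bond and C4-C3 drops to a single bond. What is new in the open-chain diene is its pair of methylene ends, C7 and C8. O5-C6 rises to a double bond as C6 and its two oxygens leave as carbon dioxide.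

As drawn, this reaction is a retro-hetero-Diels-Alder loss of carbon dioxide from a 3,6-dihydro-2-pyranone to a diene; a card (the numbers of one class's reactions, counted together) of that class is counted over 45 such reactions that we have computed ourselves; these reactions all start from a 3,6-dihydro-2-pyranone with groups at positions 4 and 5, neither of them an aryl or hetaryl group; they have 9 to 12 non-hydrogen atoms in all. The setting: electronic energy, ωB97M-V/def2-TZVP//B3LYP-D3(BJ)/def2-SVP, the gas phase; a barrier is measured from the minimum at the reactant end of the path. With 45.3 kcal/mol as their median, eight of ten of the card's barriers fall between 36.4 kcal/mol and 50.5 kcal/mol. The card's test on itself: each member is left out in turn and given the median of the others; the mean absolute error is 3.3 kcal/mol, and 58% of the estimates lie within two kcal/mol. Estimated from the other members alone, this reaction's barrier is 45.3 kcal/mol. The calculation on this reaction itself puts the barrier at 52.4 kcal/mol. The range of eight in ten of the card's barriers has this one over its upper end. The estimate stands 7.1 kcal/mol too low, which is larger than the 3.3 kcal/mol that the card errs by on the mean. At the saddle point, for C8-C6 the card's middle eight tenths run from 1.69 Å to 1.80 Å, the card's estimate is 1.75 Å, the calculated length 1.74 Å; for C7-O5 the card's middle eight tenths run from 2.14 Å to 2.22 Å, the card's estimate is 2.18 Å, the calculated length 2.19 Å.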